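As drawn in `CCOC(=O)[CH-:4][S@+:2](C)[CH2:5][CH:8]=[CH2:9]>>CCOC(=O)[C@@H:4]([CH2:9][CH:8]=[CH2:5])[S:2]C`, the reactant carries an ester group and one hydrogen on the negatively charged carbon C4, and C4 is bonded to the positively charged sulfur S2. The step drawn here, read from left to right, is a [2,3]-sigmatropic rearrangement of an allylic sulfonium or ammonium ylide.

In the reactant, S2 is bonded to three carbons: C4, the carbon of a methyl group, and the methylene carbon C5. S2 is drawn with a defined configuration. C5 is the attached end of an allyl group: it is bonded to C8, which bears one hydrogen, and C8 is joined by a double bond to the terminal methylene carbon C9. The ester group is attached to C4 through its carbonyl carbon, and its ethyl group lies outside the labelled atoms. The two formal charges stand on the neighbouring atoms C4 and S2, and the molecule as a whole is neutral. The step starts from one molecule and ends in one molecule, with every atom retained.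

The labelled atoms form the chain C4, S2, C5, C8, C9, and one bond forms and one breaks along it, while two others change order. C9-C4 forms between the two ends of that chain. C5-S2 breaks. C8-C5 rises to a double bond, and C9-C8 drops to a single bond.

What is new in the product is the carbon-carbon bond at C4, which now bears the ester group, one hydrogen, S2 and C9, and is drawn with a defined configuration. S2 carries no formal charge and keeps its methyl group, and C5 is now the terminal methylene carbon of the alkene.

In this class one molecule passes through the saddle point; level, geometries and harmonic frequencies: B3LYP-D3(BJ)/def2-SVP, gas phase; both barriers count from the reactant at its lowest located minimum. The energy that vibrations keep at absolute zero, the zero-point energy, differs between starting point and saddle point: that difference is added. The barrier goes from 8.0 kcal/mol in electronic energy to 7.2 kcal/mol with zero-point energy: by -0.8 kcal/mol. Over 31 counted reactions of the class: a median of -0.8 kcal/mol, -1.2 kcal/mol to -0.5 kcal/mol for four in five. What to try on a further reaction of the class: take off 0.8 kcal/mol, allow a margin of 0.4 kcal/mol; at least four cases in five stayed inside that. 8.0 kcal/mol less 0.8 kcal/mol leaves 7.2 kcal/mol; computed: 7.2 kcal/mol; the gap, 0.0 kcal/mol, lies inside the margin.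

How often such an estimate holds was counted on some computed cases of the class; for further cases it may hold less often.

This step's electronic barrier is better taken from ωB97M-V/def2-TZVP, which on the same geometries gives 17.6 kcal/mol.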